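Start at the reactant end of the path, before any bond has started to change, with the step as drawn: `C[C@@H:2]1[CH:6]=[C:8](C2CCC2)[O:1]1>>C/[CH:2]=[CH:6]/[C:8](C1CCC1)=[O:1]`. The step drawn here, read from left to right, is a four-electron ring opening of a 2H-oxete.

Note to self: read the left side slowly. The reactant has a four-membered ring with one oxygen in it, and a second four-membered ring, all carbon, attached to it as a cyclobutyl group. Going round the oxygen-containing ring by labels: O1 is bonded to C2, C2 to C6, C6 to C8, and C8 back to O1. The one double bond of the reactant joins C6 and C8.

Next, what sits on these atoms. C2 is the saturated ring carbon: it bears a methyl group and one hydrogen, and it is the stereocentre of the reactant. C6 bears one hydrogen and no other group. C8 bears no hydrogen; its substituent is the cyclobutyl group, joined through a ring carbon that has one hydrogen of its own. O1 has its two ring bonds and no substituent.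

Now the right side. The product is an open-chain ketone. The chain runs from the methyl group to C2, on to C6, and then to C8, which is the carbonyl carbon and still bears the cyclobutyl group. O1 is now the carbonyl oxygen, bonded to C8 alone. C2 and C6 are joined by a double bond, drawn trans: the methyl group on C2 and C8 on C6 stand on opposite sides of it. C2 keeps its methyl group and its hydrogen, and the stereocentre of the reactant is gone.

Bond bookkeeping, going round the ring. O1-C2 breaks, and it is the one bond lost. O1-C8 rises to a double bond. C6-C2 rises to a double bond. C8-C6 drops to a single bond. No bond appears between atoms that were unbonded in the reactant, so all the other changes are changes of order between neighbours. All four ring bonds of the reactant are involved: one is lost, two gain order, one drops. The methyl group and the cyclobutyl group are drawn the same at both ends of the step.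

At B3LYP-D3(BJ)/def2-SVP in the gas phase: electronic energies, counted from the minimum at the reactant end of the path; a bond's progress is the share made of its change in Wiberg bond order between the path's two ends. This step's barrier is 23.6 kcal/mol and its reaction energy -26.7 kcal/mol. At the saddle point O1-C2 measures 1.97 Å (bond order 0.52). There the breaking bond has come 46% of its way; in its class, 209 steps computed alike, the median is 48% and eight of ten lie between 45% and 57%: this step lies at the lower edge of that span, within a point of its end. Of these steps the half with a reaction energy of -27.6 kcal/mol or under has its saddle points at a median of 48%, the other half at 50%: 2 points apart, the more downhill half the less far along, but step by step the tie is weak (a correlation of +0.23 between reaction energy and progress; under +0.50): in this class the two halves do not part clearly; this step is of the less downhill half. Three classes computed alike, in the order of their median reaction energies, each with that median and with the median of how far the bonds have come at its saddle points: a 1,3-dipolar cycloaddition of an azomethine imine to an alkyne, 57 steps: -58.7 kcal/mol, 24%; this step's class, 209 steps: -27.6 kcal/mol, 48%; a retro-hetero-Diels-Alder loss of carbon dioxide from a 3,6-dihydro-2-pyranone to a diene, 409 steps: -0.4 kcal/mol, 53%. In this step's class the bonds have come within 9 points of the class's median in eight of ten or more of the steps: so much to allow for on a next step of the class.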